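Student: When the fluoroketene meets dihydrofuran, which of the two new bonds closes ahead of the other, and how high is the hill?

Let us begin with what the drawings show. The ketene is `O=[C:6]=[CH:5]F`. Its carbon C6 carries the carbonyl oxygen, and its neighbour C5 carries a fluorine and a hydrogen. The other molecule is `C1C[CH:4]=[CH:8]O1`, a five-membered ring with one oxygen. C8 is bonded directly to that ring oxygen, while C4 is bonded to a methylene group of the ring. The product is `O=[C:6]1[C@H:5](F)[C@H:4]2CCO[C@@H:8]12`, in which a four-membered ring with a carbonyl group is fused to the oxygen ring. To get there, C5-C4 forms and C6-C8 forms. C5-C6 drops to a single bond, and C8-C4 drops to a single bond as well.

What would one expect from the structures alone? The forecaster reasoned that C6 is the most electrophilic atom of the ketene, so that its bond to C8 should be set up before C5-C4 closes. The forecaster thought that the uneven bond making would still pass over a single transition state with no intermediate. It reasoned that the geometry at the top should be closer to the reactants than to the cyclobutanone, which made its guess an early transition state. The forecaster argued that the fluorine on C5 should make the ketene more electrophilic, and that the ring oxygen should help from the other side. From these two effects it expected a barrier that is easy to cross.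

Now we walk along the path. Two conventions are needed for that: what follows is electronic energy at B3LYP-D3(BJ)/def2-SVP in the gas phase wherever nothing else is named, with each barrier counted from the complex of the two partners, and bond orders are Wiberg bond orders in the IAO basis.

Look at the two pairs of carbon atoms on the way up: at 25% of the stretch of the path in which the bonds change the electronic energy at B3LYP-D3(BJ)/def2-SVP in the gas phase is 14.0 kcal/mol above the complex of the two partners, with C5-C4 at 2.65 Å (bond order 0.09), C6-C8 at 2.04 Å (0.27). The summit comes next, and the calculation finds there a barrier in electronic energy above the complex of the two partners at B3LYP-D3(BJ)/def2-SVP in the gas phase that comes to 17.5 kcal/mol. A single-point energy on the same geometries gives a barrier in electronic energy above the complex of the two partners at ωB97M-V/def2-TZVP//B3LYP-D3(BJ)/def2-SVP in the gas phase that comes to 20.6 kcal/mol. On the height of the hill, the blind forecast of 12.0 kcal/mol for the barrier in electronic energy above the complex of the two partners at B3LYP-D3(BJ)/def2-SVP in the gas phase lies 5.5 kcal/mol under the calculated value.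

Where does this summit stand among the bond changes? The blind forecast that the transition state would be early does not hold: judged by how far the bond changes have come, the transition state is central.

Beyond the top, keep your eye on the same two distances and on their bond orders: at 51% of the stretch of the path in which the bonds change the electronic energy at B3LYP-D3(BJ)/def2-SVP in the gas phase is 15.7 kcal/mol above the complex of the two partners, with C5-C4 at 2.48 Å (bond order 0.42), C6-C8 at 1.63 Å (0.75). Concerning the sequence, the blind forecast that C6-C8 would change before C5-C4 along the path holds: along the path C5-C4 lags behind C6-C8.

One question remains, whether the path holds a resting place between the two closures. The forecast that the path would run in one stage holds: the path runs in one stage.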